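`CC(C)C[C@@H:3]([C:9]#[CH:4])[O:1][CH:5]=[CH2:6]`

On the stereogenic carbon C3 of the reactant in `CC(C)C[C@@H:3]([C:9]#[CH:4])[O:1][CH:5]=[CH2:6]>>CC(C)C[CH:3]=[C:9]=[CH:4][CH2:6][CH:5]=[O:1]` sit a hydrogen, an isobutyl group, an ethynyl group attached through C9, and the oxygen O1, which carries a vinyl group at C5. The step drawn here, read from left to right, is a propargyl Claisen-type [3,3]-sigmatropic rearrangement to an allene.

The reactant is an ether with two unsaturated arms: O1 joins the propargylic carbon C3 on one side and the vinyl carbon C5 on the other. C5 bears one hydrogen and is doubly bonded to the methylene end C6. C9 is triply bonded to C4, the alkyne terminus, which bears one hydrogen. The isobutyl group is attached to C3 through its own methylene carbon and stands outside the reacting atoms. Those atoms make up the chain C6, C5, O1, C3, C9, C4, and its two ends are the carbons that become bonded to each other. C6-C4 forms as a new carbon-carbon bond, and O1-C3 breaks in the same step. C5-O1 rises to a double bond, and C6-C5 drops to a single bond. C3-C9 rises to a double bond, and C9-C4 drops to a double bond. At the saddle point the reacting atoms form a ring of six atoms. What is new in the open-chain product `CC(C)C[CH:3]=[C:9]=[CH:4][CH2:6][CH:5]=[O:1]` is an aldehyde at C5, which bears O1 and a hydrogen, and an allene running through C3, C9 and C4. The reactant as drawn has a defined configuration at C3, and the product as drawn carries no stereo mark. C3 now bears the isobutyl group and a hydrogen, while C4 bears a hydrogen and the methylene carbon C6, which links the allene to the aldehyde.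

Geometries from B3LYP-D3(BJ)/def2-SVP; on them electronic energies in the gas phase, barriers from the reactant at its lowest located minimum. This step's barrier is 28.0 kcal/mol at B3LYP-D3(BJ)/def2-SVP and 33.0 kcal/mol at ωB97M-V/def2-TZVP: it moves by +5.0 kcal/mol. Among the 112 steps of its class computed alike the median move is +4.7 kcal/mol; between +4.0 kcal/mol and +6.5 kcal/mol lie eight of ten: this step lies inside that span. What to allow for on a next step of this class computed alike: 1.8 kcal/mol around the barrier at B3LYP-D3(BJ)/def2-SVP with the class's median added, as in eight of ten or more of these steps. For this step the sum is 32.7 kcal/mol and the barrier at ωB97M-V/def2-TZVP 33.0 kcal/mol: 0.3 kcal/mol apart, within the allowance.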